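Structures first, as drawn: `C[C:3](=[CH2:6])[C:8](F)=[CH2:9].C/[N:5]=[CH:1]/c1ccncc1>>C[C:3]1=[C:8](F)[CH2:9][N:5](C)[C@@H:1](c2ccncc2)[CH2:6]1`. The diene `[CH2:6]=[C:3](C)[C:8](=[CH2:9])F` has a methyl group on C3 and a fluorine on C8, and its ends C6 and C9 are bare methylene ends. The imine `C/[N:5]=[CH:1]/c1ccncc1` has a methyl group on N5 and a pyridine ring on C1. The step drawn here, read from left to right, is a hetero-Diels-Alder reaction of a diene with a heterodienophile. Two bonds form, C6-C1 and C9-N5. C3-C8 rises to a double bond. C6-C3 drops to a single bond, C8-C9 drops to a single bond and C1-N5 drops to a single bond. At the transition state the reacting atoms form a ring of six atoms, endo.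

The forecaster reasoned that a neutral imine would be a weak dienophile. It expected the pyridine ring to make C1 the more electrophilic end. The forecaster judged the diene reasonably nucleophilic but not strongly activated. The forecaster concluded that neither partner would do much to bring the barrier down. For the energy of the whole step, the forecaster reasoned that two pi bonds were traded for two sigma bonds. It expected the new ring to offset part of the lost conjugation. The fluorine on the new double bond should add or remove little.

Now the numbers: unless the sentence names something else, read every energy as electronic energy at ωB97M-V/def2-TZVP on geometries from B3LYP-D3(BJ)/def2-SVP in the gas phase and every barrier as measured from the separated molecules. The calculation gives a 26.2 kcal/mol barrier at ωB97M-V/def2-TZVP//B3LYP-D3(BJ)/def2-SVP in the gas phase, in electronic energy, above the separated molecules. On that barrier, the blind forecast of 26.0 kcal/mol for the barrier in electronic energy above the separated molecules at ωB97M-V/def2-TZVP//B3LYP-D3(BJ)/def2-SVP in the gas phase lies 0.2 kcal/mol under the calculated value and counts as a hit.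

Next on the ladder of energy kinds stands a 27.5 kcal/mol barrier at ωB97M-V/def2-TZVP//B3LYP-D3(BJ)/def2-SVP in the gas phase, in electronic energy with zero-point energy, above the separated molecules. The enthalpy of activation is the enthalpy of the transition state minus that of the reactants, zero-point and thermal terms included. Enthalpy brings a 26.8 kcal/mol barrier at ωB97M-V/def2-TZVP//B3LYP-D3(BJ)/def2-SVP in the gas phase, in enthalpy, above the separated molecules. Free energy brings a 41.4 kcal/mol barrier at ωB97M-V/def2-TZVP//B3LYP-D3(BJ)/def2-SVP in the gas phase, in free energy (harmonic, 1 atm), above the separated molecules. The treatment of low modes and the change of standard state lead to a 40.0 kcal/mol barrier at ωB97M-V/def2-TZVP//B3LYP-D3(BJ)/def2-SVP in the gas phase, in free energy (low modes after Grimme, 1 M), above the separated molecules.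

Now the other levels. Level after level on the same structures (the saddle point and the minima on both sides, from B3LYP-D3(BJ)/def2-SVP), the barrier in electronic energy above the separated molecules in the gas phase reads 19.2 kcal/mol at B3LYP-D3(BJ)/def2-SVP, 23.2 kcal/mol at M06-2X/6-311+G(d,p), 22.1 kcal/mol at M06-2X/6-31G(d), 27.0 kcal/mol at ωB97X-D/def2-TZVP and 26.2 kcal/mol at ωB97M-V/def2-TZVP.

Solvent goes last: going from the gas phase to the SMD (solvation model based on density) continuum model of acetonitrile at B3LYP-D3(BJ)/def2-SVP, in electronic energy, moves the barrier, counted from the separated molecules, by 0.5 kcal/mol: the two values count as about the same, and going from the gas phase to the SMD (solvation model based on density) continuum model of toluene at B3LYP-D3(BJ)/def2-SVP, in electronic energy, moves the barrier, counted from the separated molecules, by 0.2 kcal/mol: the two values count as about the same.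

Now where the step leads. The step ends with a -24.4 kcal/mol reaction energy at ωB97M-V/def2-TZVP//B3LYP-D3(BJ)/def2-SVP in the gas phase, in electronic energy, between the minima at the two ends of the path. The step also carries a -32.7 kcal/mol reaction energy at ωB97M-V/def2-TZVP//B3LYP-D3(BJ)/def2-SVP in the gas phase, in electronic energy, between the separate, relaxed molecules of the two sides. The blind forecast of -26.0 kcal/mol for the reaction energy in electronic energy between the separate, relaxed molecules of the two sides at ωB97M-V/def2-TZVP//B3LYP-D3(BJ)/def2-SVP in the gas phase lies 6.7 kcal/mol over the calculated value.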